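Let us start at the board with the two partners. On the left stands `O=C1CC[N+:8](=[CH2:5])[N-:7]1`, a five-membered ring with a carbonyl group. N7 carries the formal negative charge and is bonded to the carbonyl carbon. N8 carries the formal positive charge and holds the methylene carbon C5 by a double bond. Its partner is `CC[C:6](C)=[CH2:4]`, with a methylene end at C4, and with a methyl group and an ethyl group on C6.

Drawn whole, the step reads `O=C1CC[N+:8](=[CH2:5])[N-:7]1.CC[C:6](C)=[CH2:4]>>CC[C@@:6]1(C)[CH2:5][N:8]2CCC(=O)[N:7]2[CH2:4]1`. The step drawn here, read from left to right, is a 1,3-dipolar cycloaddition of an azomethine imine to an alkene. Two bonds form: C5-C6 forms and N7-C4 forms. In the same step, C5-N8 drops to a single bond and C6-C4 drops to a single bond. The product `CC[C@@]1(C)CN2CCC(=O)N2C1` has two five-membered rings.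

The saddle point between these two sides has the exo shape. It was optimised at B3LYP-D3(BJ)/def2-SVP, and so were the minima on both sides. The other two levels, B3LYP/def2-SVP and ωB97M-V/def2-TZVP, are single points on those structures. How high is the barrier, then, and how far does its number differ from one level to the next? And what becomes of the reaction energy?

We need a convention on the board: what follows is electronic energy at B3LYP-D3(BJ)/def2-SVP in the gas phase, with each barrier counted from the separated molecules, wherever nothing else is named. We begin with the pair of levels that share a basis set, and here at B3LYP-D3(BJ)/def2-SVP, in electronic energy, the D3(BJ) dispersion term lowers the barrier, counted from the separated molecules, by 9.5 kcal/mol. The next change is to another functional and another basis set at once. With B3LYP-D3(BJ)/def2-SVP as the reference, ωB97M-V/def2-TZVP//B3LYP-D3(BJ)/def2-SVP gives a barrier, counted from the separated molecules, that is 4.8 kcal/mol higher, in electronic energy in the gas phase.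

Now for the barriers themselves, with the levels taken in the same order. One set of structures, the saddle point and the minima on both sides as optimised at B3LYP-D3(BJ)/def2-SVP, gives a barrier in electronic energy above the separated molecules in the gas phase of 9.7 kcal/mol at B3LYP-D3(BJ)/def2-SVP, 19.2 kcal/mol at B3LYP/def2-SVP and 14.5 kcal/mol at ωB97M-V/def2-TZVP.

What about the two ends of the step, the separate reactants and the product? At the level of the optimisation, the calculation places a reaction energy of -40.9 kcal/mol at B3LYP-D3(BJ)/def2-SVP in the gas phase, in electronic energy, between the separate, relaxed molecules of the two sides. Beside it on the board we write a reaction energy of -32.5 kcal/mol at B3LYP/def2-SVP//B3LYP-D3(BJ)/def2-SVP in the gas phase, in electronic energy, between the separate, relaxed molecules of the two sides. The third entry in our column is a reaction energy of -43.6 kcal/mol at ωB97M-V/def2-TZVP//B3LYP-D3(BJ)/def2-SVP in the gas phase, in electronic energy, between the separate, relaxed molecules of the two sides.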